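In `C1CC(/[C:2]([CH3:8])=[CH:1]/[CH:9]=[O:5])C1>>C1CC([C:2](=[CH2:8])/[CH:1]=[CH:9]\[OH:5])C1`, the alkene carbon C2 carries the methyl carbon C8 and a cyclobutyl ring, while C1 bears one hydrogen and joins C2 to the aldehyde carbon C9. C9 holds the carbonyl oxygen O5, and C8 stands on the same side of the C2-C1 double bond as the carbonyl group. H8 sits on C8 in the reactant and on O5 in the product, so H8-C8 breaks and H8-O5 forms. In the drawing, C8-C2 and C1-C9 rise to double bonds, and C2-C1 and C9-O5 drop to single bonds.

As drawn, from left to right, this step is a [1,5] sigmatropic shift of hydrogen from a methyl group, cis to the carbonyl group, to the oxygen of an enone or enal, giving a dienol.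

From the structures one would expect the step to cost energy. The forecaster reasoned that an aldehyde going over to its enol would trade a strong carbon-oxygen double bond for a weaker carbon-carbon one. The conjugation of the dienol and the stronger hydroxyl bond should pay back only part of that. The forecaster argued that the barrier would come from a carbon-hydrogen bond that would have to be substantially broken. An oxygen end should lower it somewhat against an all-carbon case, and the energy cost of the step should raise it.

The level is ωB97M-V/def2-TZVP//B3LYP-D3(BJ)/def2-SVP in the gas phase and the energies are given in electronic energy, unless something else is named; a barrier is counted from the reactant at its lowest located minimum. In the calculation, the climb to the saddle point is a barrier in electronic energy above the reactant at its lowest located minimum at ωB97M-V/def2-TZVP//B3LYP-D3(BJ)/def2-SVP in the gas phase that comes to 30.2 kcal/mol. The blind forecast of 33.0 kcal/mol for the barrier in electronic energy above the reactant at its lowest located minimum at ωB97M-V/def2-TZVP//B3LYP-D3(BJ)/def2-SVP in the gas phase came out 2.8 kcal/mol too high.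

This is the bare electronic figure, and other kinds of energy can be read from the same saddle point. The first correction is the zero-point energy, which leaves a barrier in electronic energy with zero-point energy above the reactant at its lowest located minimum at ωB97M-V/def2-TZVP//B3LYP-D3(BJ)/def2-SVP in the gas phase that comes to 27.9 kcal/mol. Thermal terms then lead to a barrier in enthalpy above the reactant at its lowest located minimum at ωB97M-V/def2-TZVP//B3LYP-D3(BJ)/def2-SVP in the gas phase that comes to 27.1 kcal/mol.

The free energy of activation is the difference in Gibbs free energy between the saddle point and the reactant at a given temperature and standard state, the quantity that enters the rate constant of transition state theory. It appears first as a barrier in free energy (harmonic, 1 atm) above the reactant at its lowest located minimum at ωB97M-V/def2-TZVP//B3LYP-D3(BJ)/def2-SVP in the gas phase that comes to 28.9 kcal/mol. Another treatment of the low modes brings a barrier in free energy (low modes after Grimme, 1 atm) above the reactant at its lowest located minimum at ωB97M-V/def2-TZVP//B3LYP-D3(BJ)/def2-SVP in the gas phase that comes to 28.8 kcal/mol. The move to the other standard state gives a barrier in free energy (harmonic, 1 M) above the reactant at its lowest located minimum at ωB97M-V/def2-TZVP//B3LYP-D3(BJ)/def2-SVP in the gas phase that comes to 28.9 kcal/mol, and with both changes the calculation arrives at a barrier in free energy (low modes after Grimme, 1 M) above the reactant at its lowest located minimum at ωB97M-V/def2-TZVP//B3LYP-D3(BJ)/def2-SVP in the gas phase that comes to 28.8 kcal/mol.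

The method can be varied as well, on unchanged geometries. Keeping the structures of the saddle point and of the minima on both sides as B3LYP-D3(BJ)/def2-SVP gave them, the barrier in electronic energy above the reactant at its lowest located minimum in the gas phase is 28.0 kcal/mol at B3LYP-D3(BJ)/def2-SVP, 31.4 kcal/mol at B3LYP-D3(BJ)/6-31G(d), 28.9 kcal/mol at B3LYP-D3(BJ)/def2-TZVP, 32.5 kcal/mol at M06-2X/6-31G(d) and 30.2 kcal/mol at ωB97M-V/def2-TZVP. Three comparisons with the method of the geometries remain. First, set against B3LYP-D3(BJ)/def2-SVP, B3LYP-D3(BJ)/6-31G(d)//B3LYP-D3(BJ)/def2-SVP raises the barrier, counted from the reactant at its lowest located minimum, by 3.4 kcal/mol, both in electronic energy in the gas phase. Next, set against B3LYP-D3(BJ)/def2-SVP, B3LYP-D3(BJ)/def2-TZVP//B3LYP-D3(BJ)/def2-SVP moves the barrier, counted from the reactant at its lowest located minimum, by 0.9 kcal/mol, which counts as about the same, both in electronic energy in the gas phase. Finally, set against B3LYP-D3(BJ)/def2-SVP, M06-2X/6-31G(d)//B3LYP-D3(BJ)/def2-SVP raises the barrier, counted from the reactant at its lowest located minimum, by 4.5 kcal/mol, both in electronic energy in the gas phase.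

That leaves the question of where the step leads. The path closes with an 8.9 kcal/mol reaction energy in electronic energy between the minima at the two ends of the path at ωB97M-V/def2-TZVP//B3LYP-D3(BJ)/def2-SVP in the gas phase. The same two minima show a 10.4 kcal/mol reaction energy in electronic energy between the minima at the two ends of the path at B3LYP-D3(BJ)/def2-SVP in the gas phase. The third figure is a 9.3 kcal/mol reaction energy in electronic energy between the separate, relaxed molecules of the two sides at ωB97M-V/def2-TZVP//B3LYP-D3(BJ)/def2-SVP in the gas phase. The blind forecast of 11.0 kcal/mol for the reaction energy in electronic energy between the separate, relaxed molecules of the two sides at ωB97M-V/def2-TZVP//B3LYP-D3(BJ)/def2-SVP in the gas phase came out 1.7 kcal/mol too high, which counts as a hit.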